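Take a look at this reaction with me: `CC[CH:1]=[N+:7]=[N-:8].C/[N:2]=[CH:4]/CC(F)(F)F>>CC[C@H:1]1[N:7]=[N:8][N:2](C)[C@@H:4]1CC(F)(F)F`.

Two bonds have to be made: C1-C4 forms and N8-N2 forms. In the drawing, C1-N7 drops to a single bond, and C4-N2 drops to a single bond. Which bonds break outright? None: every pair of atoms joined on the left stays joined on the right.

As drawn, from left to right, this step is a 1,3-dipolar cycloaddition of a diazo compound to an imine.

What are the two molecules? On the left stands the diazo compound, a chain of C1, N7 and N8. C1 is the carbon end of that chain, and N8 is its terminal nitrogen. As drawn, N7 bears a formal positive charge and N8 a formal negative charge, and the two cancel. C1 carries one hydrogen and an ethyl group.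

Beside it stands the imine, with a double bond between C4 and N2. What sits on N2? A methyl group. And on C4? One hydrogen and a methylene group, and that methylene carries a trifluoromethyl group. You will notice where that group stands: on the carbon next to C4, and on C4 itself there is no fluorine-bearing carbon.

Now pair up the ends. C1 of the diazo compound meets C4 of the imine, and N8 meets N2. What happens to N7? It takes part in no new bond and stays between C1 and N8. At the saddle point the reacting atoms C1, N7, N8, N2 and C4 form a ring of five atoms.

What do you find on the right? A product with no formal charges, built on a ring of five atoms: two carbons, C1 and C4, and three nitrogens in a row, N7, N8 and N2. N7 and N8 are joined by a double bond on both sides of the arrow. Now go round the ring and read off the groups. C1 keeps its hydrogen and its ethyl group, N2 keeps its methyl group, and C4 keeps its hydrogen and the methylene group with the trifluoromethyl group on it. C1 and C4 are both drawn as stereocentres.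

Counted from the complex of the two partners, the energies are electronic, at B3LYP-D3(BJ)/def2-SVP in the gas phase; how far a bond has come is measured by the share made of its change in Wiberg bond order from end to end of the path. 19.5 kcal/mol up to the saddle point, -23.5 kcal/mol from end to end of the path. The saddle point has C1-C4 at 2.09 Å (bond order 0.43) and N8-N2 at 2.21 Å (bond order 0.31). The 60 steps of its class, computed alike, have a median of 38% for how far the two forming bonds have come at the saddle point, and eight of ten lie between 33% and 41%; here it is 36% on the mean: this step lies inside that span. Cut in two at their median reaction energy, -14.4 kcal/mol, these steps part so: the more downhill half has its saddle points at a median of 34%, the other half at 40%: in this class the bonds have come less far at the saddle points of the more downhill steps; this step is of the more downhill half. Its class beside two others computed alike, in the order of their median reaction energies; each gives that median and the median of how far the bonds have come at the saddle points: a retro-Diels-Alder loss of dinitrogen from the bicyclic adduct of an azine and an alkene, 214 steps: -35.3 kcal/mol, 39%; this step's class, 60 steps: -14.4 kcal/mol, 38%; a Chugaev elimination, 110 steps: +5.0 kcal/mol, 46%. In 62 of every 100 steps of this step's class the bond that stands in C1-C4's place is further along at the saddle point than the one in N8-N2's, in 0 the other way round; in 38 the two are level or no call can be made; in this step C1-C4 is the further along. Eight of ten or more of the steps of this step's class keep within 5 points of its median; allow for as much on a next step of the class; less far the more downhill that next step is.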